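On seeing `[H]/N=C/[C:3](O)=[CH:1]\[O:5][CH:7]=C` beside `[H]/N=C/[C:3](O)([CH:7]=C)[CH:1]=[O:5]`, the forecaster thought of a vinyl group that wanders from oxygen to carbon. The drawn structures say what has to happen. C7 is the vinyl carbon bonded to O5. C3 is the carbon that bears the hydroxyl group and the imine carbon. The bond C7-O5 breaks and the bond C3-C7 forms. In the same step C3-C1 drops to a single bond and C1-O5 rises to a double bond, so the ether oxygen ends as the oxygen of an aldehyde.

How high would the barrier be? The forecaster reasoned that four reacting atoms must close into a small ring at the transition state. It reasoned that a shift of this kind is electronically disfavoured, so the barrier should stand above that of an ordinary pericyclic step. The forecaster mistook the carbon-bound imine, an electron acceptor, for a donor, and argued that the hydroxyl group and the imine carbon on C3 would push electrons while the emerging carbonyl would accept them. That pattern was expected to soften the climb against an unsubstituted vinyl ether.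

How long would the two changing bonds be at the top? The forecaster judged the bond from C7 to oxygen to be polar and weak, so it should be stretched beyond a single bond without having come apart. The new bond to C3 was expected to be still long.

Where on the path would the top lie? The forecaster assumed a reaction that gives off some energy or none, and it reasoned that this would place the transition state in the middle of the path.

Now the calculation, beginning with the geometry. The reacting atoms form a ring of four atoms at the saddle point, and the path has a single stage. The vibration that carries the molecule over the top has a single imaginary frequency of 824i cm-1.

What has become of the new bond? The optimised saddle point has C3-C7 at 2.17 Å at the transition state, against C3-C7 at 1.53 Å at the product end of the path. On this distance, the blind forecast of 2.20 Å for C3-C7 at the transition state came out 0.03 Å too long, which counts as a hit.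

And the bond that is given up? It starts with C7-O5 at 1.36 Å at the reactant end of the path and stands with C7-O5 at 1.84 Å at the transition state. The forecast of 1.90 Å for C7-O5 came out 0.06 Å too long, which counts as a hit.

What does the climb cost? A word on conventions comes before the energy: energies are given in electronic energy at ωB97M-V/def2-TZVP//B3LYP-D3(BJ)/def2-SVP in the gas phase, unless something else is named, and a barrier is counted from the minimum at the reactant end of the path. The other functional on the same geometries gives a 73.6 kcal/mol barrier in electronic energy above the minimum at the reactant end of the path at M06-2X/def2-TZVP//B3LYP-D3(BJ)/def2-SVP in the gas phase. The calculation finds a 70.3 kcal/mol barrier in electronic energy above the minimum at the reactant end of the path at ωB97M-V/def2-TZVP//B3LYP-D3(BJ)/def2-SVP in the gas phase. As for the height, the blind forecast of 39.0 kcal/mol for the barrier in electronic energy above the minimum at the reactant end of the path at ωB97M-V/def2-TZVP//B3LYP-D3(BJ)/def2-SVP in the gas phase came out 31.3 kcal/mol too low. The step ends with a reaction energy in electronic energy between the minima at the two ends of the path at ωB97M-V/def2-TZVP//B3LYP-D3(BJ)/def2-SVP in the gas phase that comes to -10.6 kcal/mol.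

How far have the bonds come at the top? Here the bond orders are of Wiberg's kind, in the IAO basis and the charges are IAO charges, at B3LYP-D3(BJ)/def2-SVP. In these terms C3-C7 has made 36% of its change in bond order at the transition state, and C7-O5 has made 55% of its change in bond order. The two bonds of the ring that only change their order show a C1-O5 bond order of 1.56 and a C3-C1 bond order of 1.18. For the pair that forms and breaks, on average the two forming and breaking bonds stand at 46% of their change in bond order. Concerning the place of the top on the path, the blind forecast that the transition state would be central holds: the saddle point is central.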